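`COC(OC)[C:5](=[O:8])[CH:3]=[C:10]=[O:6].C1C[C:9](=[O:1])C1>>COC(OC)[C:5]1=[CH:3][C:10](=[O:6])[O:1][C:9]2(CCC2)[O:8]1`

`O=[N+]([O-])c1cccc([C:5]([CH:3]=[C:10]=[O:6])=[O:8])c1.C1C[C:9](=[O:1])C1>>O=[N+]([O-])c1cccc([C:5]2=[CH:3][C:10](=[O:6])[O:1][C:9]3(CCC3)[O:8]2)c1`

One class holds both reactions shown: taken from left to right as drawn, either one is a [4+2] cycloaddition of an alpha-oxoketene with a carbonyl compound to a 1,3-dioxin-4-one.

The single change between the two structures is the group on C5: a carbon bearing two methoxy groups and one hydrogen in the dimethoxymethyl member, a phenyl ring with a nitro group meta to the point of attachment in the 3-nitrophenyl member.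

Left-hand side, in both members: two separate molecules. One is the alpha-oxoketene, with C5 double-bonded to O8 and single-bonded to C3; C3 carries one hydrogen and is double-bonded to C10, which is double-bonded to O6. The other is cyclobutanone, with a four-membered ring. Its C9 is double-bonded to O1.

Right-hand side: one molecule, with a six-membered ring. That ring runs C5, C3, C10, O1, C9, O8 and closes back on C5, and C9 joins it to the four-membered ring.

Two bonds form: O8-C9 and C10-O1. No bond between labelled atoms is lost outright. C5-C3 rises to a double bond, and O8-C5, C3-C10 and C9-O1 each drop to a single bond.

The changed group sits directly on C5 on both sides, so on an atom whose bonds change. On the left it hangs on the carbonyl carbon bonded to O8; on the right, on the ring carbon bonded to O8 and double-bonded to C3.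

For both members the reaction energy is taken between the separate, relaxed molecules of the two sides, right-hand side less left-hand side; the four reaction energies are electronic energies, computed for the gas phase; a difference of 1.0 kcal/mol or less is too close to call; above that, the lower reaction energy is the more negative or less positive one; the four numbers rest on the structures optimised at B3LYP-D3(BJ)/def2-SVP.

At B3LYP-D3(BJ)/def2-SVP the dimethoxymethyl member shows a reaction energy of -27.2 kcal/mol, the 3-nitrophenyl member one of -30.1 kcal/mol: a difference of 2.9 kcal/mol, and the 3-nitrophenyl member lies lower.

For the reaction energy at ωB97M-V/def2-TZVP the calculation returns -28.1 kcal/mol for the dimethoxymethyl member and -29.0 kcal/mol for the 3-nitrophenyl member; neither is named as the lower, since 0.9 kcal/mol is too close to call.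

On paper, the 3-nitrophenyl member's reaction forwards and the dimethoxymethyl member's backwards add up to an exchange, whose energy is the 3-nitrophenyl member's reaction energy less the dimethoxymethyl member's.

Putting ωB97M-V/def2-TZVP in place of B3LYP-D3(BJ)/def2-SVP shifts the dimethoxymethyl member's reaction energy by -0.9 kcal/mol and the 3-nitrophenyl member's by +1.1 kcal/mol; the difference between the two changes by 2.0 kcal/mol, from -2.9 kcal/mol to -0.9 kcal/mol.

Within the class (824 counted pairs from 468 reactions), the median shift of a reaction energy is 1.3 kcal/mol in size, the median change of a difference 0.6 kcal/mol; eight in ten differences change by 1.4 kcal/mol or less; ranking is possible at B3LYP-D3(BJ)/def2-SVP for 551 pairs: at ωB97M-V/def2-TZVP the ranking comes out the same in 472, opposite in 1, too close to call in 78; this pair is part of that count.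

On a further pair from this class, no correction is applied: the difference at B3LYP-D3(BJ)/def2-SVP is taken over at ωB97M-V/def2-TZVP, and eight times out of ten that misses by 1.4 kcal/mol or less; in 472 of the 551 ranked pairs the lower member stays the same; single reaction energies are shifted at least twice as much, 1.3 kcal/mol against 0.6 kcal/mol in the median; what is measured is the change of level, not the error of either level.

This pair: a change of 2.0 kcal/mol in the difference, outside the 1.4 kcal/mol that covers eight pairs in ten; and a ranking is possible at B3LYP-D3(BJ)/def2-SVP (the 3-nitrophenyl member lower) but not at ωB97M-V/def2-TZVP.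

How often such an estimate holds was counted on some computed cases of the class; for further cases it may hold less often.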